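What sits on the reacting atoms has to be known before anything else. The step as drawn is `[CH:9]#[N+:6][S-:5].COC[C:8]1=[CH:3]CCC1>>COC[C@@:8]12CCC[C@@H:3]1[S:5][N:6]=[CH:9]2`. C8 carries the methoxymethyl group, and C3 carries one hydrogen. The alkene stands in a five-membered ring. C9 bears one hydrogen and is triply bonded to N6, which bears the formal plus charge and is joined to S5, which bears the formal minus charge. Two bonds form, C9-C8 and S5-C3, while C8-C3 drops to a single bond and C9-N6 drops to a double bond.

The step drawn here, read from left to right, is a 1,3-dipolar cycloaddition of a nitrile sulfide to an alkene.

What would one expect from these structures alone? The forecaster reasoned that this dipole is a high-energy, poorly stabilised species, and it expected a low barrier from that. The forecaster thought the trisubstituted alkene should lie somewhat above a terminal alkene in barrier. To the forecaster, swapping a weak dipole and a pi bond for new sigma bonds should release a great deal of energy. The forecaster thought a carbon-sulfur bond weaker than its carbon-oxygen analogue would trim that release.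

How high is the barrier, then, and in what terms? Before any figure can mean anything, its convention must be plain: what follows is electronic energy at ωB97M-V/def2-TZVP on geometries from B3LYP-D3(BJ)/def2-SVP in the gas phase wherever nothing else is named, with each barrier counted from the separated molecules. On that footing the calculation gives a barrier of 8.8 kcal/mol in electronic energy above the separated molecules at ωB97M-V/def2-TZVP//B3LYP-D3(BJ)/def2-SVP in the gas phase. The blind forecast of 13.0 kcal/mol for the barrier in electronic energy above the separated molecules at ωB97M-V/def2-TZVP//B3LYP-D3(BJ)/def2-SVP in the gas phase lies 4.2 kcal/mol over the calculated value.

Is a bare electronic energy enough? Adding vibrational zero-point motion, the step shows a barrier of 10.1 kcal/mol in electronic energy with zero-point energy above the separated molecules at ωB97M-V/def2-TZVP//B3LYP-D3(BJ)/def2-SVP in the gas phase. The enthalpy of activation is the heat taken up at constant pressure in going from the starting molecules to the saddle point, with vibrational and thermal terms counted and entropy left out. For this step the calculation has a barrier of 9.3 kcal/mol in enthalpy above the separated molecules at ωB97M-V/def2-TZVP//B3LYP-D3(BJ)/def2-SVP in the gas phase.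

What happens once free energy is asked for? The step carries a barrier of 21.4 kcal/mol in free energy (harmonic, 1 atm) above the separated molecules at ωB97M-V/def2-TZVP//B3LYP-D3(BJ)/def2-SVP in the gas phase. Do the low modes matter? Their separate treatment gives a barrier of 21.8 kcal/mol in free energy (low modes after Grimme, 1 atm) above the separated molecules at ωB97M-V/def2-TZVP//B3LYP-D3(BJ)/def2-SVP in the gas phase. And the standard state? Changing it brings a barrier of 19.6 kcal/mol in free energy (harmonic, 1 M) above the separated molecules at ωB97M-V/def2-TZVP//B3LYP-D3(BJ)/def2-SVP in the gas phase, and with the low-mode treatment a barrier of 19.9 kcal/mol in free energy (low modes after Grimme, 1 M) above the separated molecules at ωB97M-V/def2-TZVP//B3LYP-D3(BJ)/def2-SVP in the gas phase.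

So far every count began at the separated molecules. Must it? The two partners also form a complex, and the count can begin there. From that complex the calculation has a barrier of 12.6 kcal/mol in electronic energy above the complex of the two partners at ωB97M-V/def2-TZVP//B3LYP-D3(BJ)/def2-SVP in the gas phase. The same start brings a barrier of 16.6 kcal/mol in free energy (harmonic, 1 atm) above the complex of the two partners at ωB97M-V/def2-TZVP//B3LYP-D3(BJ)/def2-SVP in the gas phase. How far apart do the two zeros lie? Counted from the complex of the two partners the barrier in electronic energy at B3LYP-D3(BJ)/def2-SVP in the gas phase is 5.3 kcal/mol higher than counted from the separated molecules. Keep basis-set superposition in mind: with a double-zeta basis, partners that sit close use each other's basis functions, so the complex and the saddle point both come out a few kcal/mol too low relative to the separated molecules.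

Where does the step lead? The two sides show a -55.5 kcal/mol reaction energy in electronic energy between the separate, relaxed molecules of the two sides at ωB97M-V/def2-TZVP//B3LYP-D3(BJ)/def2-SVP in the gas phase. The blind forecast of -40.0 kcal/mol for the reaction energy in electronic energy between the separate, relaxed molecules of the two sides at ωB97M-V/def2-TZVP//B3LYP-D3(BJ)/def2-SVP in the gas phase lies 15.5 kcal/mol over the calculated value. The path has a -49.0 kcal/mol reaction energy in electronic energy between the minima at the two ends of the path at ωB97M-V/def2-TZVP//B3LYP-D3(BJ)/def2-SVP in the gas phase. Next comes a -41.1 kcal/mol reaction energy in electronic energy between the minima at the two ends of the path at B3LYP-D3(BJ)/def2-SVP in the gas phase.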